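Reading the reactant `O=[N:4][N:6](O)[CH3:1]` as drawn: the methyl carbon C1 sits on N6, and N6 also carries a hydroxyl group and is bonded to N4. N4 is the nitrogen of the nitroso group, double-bonded to its oxygen. In the product `[O-]/[N+:4](=[N:6]/O)[CH3:1]` the methyl group is attached to N4, which now has a formal positive charge and an oxide oxygen, and N4 and N6 are drawn with a double bond between them. N6 keeps its hydroxyl group.

So the bookkeeping is short. C1-N4 forms and C1-N6 breaks. The methyl group changes its partner from one nitrogen to the neighbouring one, and N4 and N6 are bonded to each other on both sides, so the reacting atoms C1, N4 and N6 form a ring of three atoms at the transition state.

Questions to put to the saddle point: how long are the two carbon-nitrogen contacts there, and which of the two bonds has made the greater share of its change?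

Bond orders (Wiberg, IAO basis) and IAO charges are ours, at B3LYP-D3(BJ)/def2-SVP on the geometries of the RGD1 data set. The saddle point and the energies are that set's own: electronic energies at B3LYP-D3/TZVP in the gas phase, each side as the set optimised it. The set assigned the saddle point to this reaction with a trained classifier, and it reports no path followed from it at a DFT level.

On the distances, the optimised saddle point has this: C1-N6 at the transition state, 2.13 Å, is longer than C1-N4, 1.96 Å. In bond orders, the methyl carbon holds a C1-N4 bond order of 0.42 at the transition state and a C1-N6 bond order of 0.37. On how far each has come: C1-N4 stands at 42% of its change in bond order, and C1-N6 stands at 65% of its change in bond order. Comparing the two shares: at the transition state, C1-N6 is further along than C1-N4. For the position overall, the two forming and breaking bonds have made 54% of their change in bond order on average at the transition state, and the saddle point is central.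

How high is the climb? The calculation finds a barrier of 71.5 kcal/mol above the reactant. How do the two sides compare? The computed energies yield a reaction energy that comes to 8.1 kcal/mol. For the way back, that leaves a 63.4 kcal/mol reverse barrier above the product.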